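`C[Si](C)(C)O[C:7]1=[CH:3][C@@H:2](C)[S:4](=O)(=O)[CH2:6]1>>C[Si](C)(C)O[C:7](/[CH:3]=[CH:2]/C)=[CH2:6].O=[S:4]=O`

`C[C@H:2]1[CH:3]=[C:7](C2CCC2)[CH2:6][S:4]1(=O)=O>>C/[CH:2]=[CH:3]/[C:7](C1CCC1)=[CH2:6].O=[S:4]=O`

The two reactions drawn here belong to one class: read from left to right, each is a cheletropic loss of sulfur dioxide from a 3-sulfolene to a diene.

One group separates the two structures: the trimethylsiloxy member carries a trimethylsiloxy group on C7, where the cyclobutyl member carries a cyclobutyl ring joined through one of its carbon atoms. The rest of the drawing is common to the pair. Each reactant is a five-membered ring of S4, C2, C3, C7 and C6, with a double bond between C3 and C7, two oxygen atoms on S4 and a methyl group on C2. In each reaction two bonds break, C2-S4 and C6-S4, and no bond forms between atoms that were previously unjoined. In the same step C2-C3 rises to a double bond, C7-C6 rises to a double bond, and C3-C7 drops to a single bond. The varied group therefore stands on an atom that loses no neighbour: C7 is next to C6, which loses its bond to S4, and C3 lies between C7 and C2. The products are sulfur dioxide, made up of S4 and its two oxygen atoms, and an open-chain diene running from C2 through C3 and C7 to C6, with the methyl group on C2, a methylene end at C6 and the varied group on C7.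

The barriers are given in electronic energy, in the gas phase; gaps of 1.0 kcal/mol or less are left uncalled; the geometries come from B3LYP-D3(BJ)/def2-SVP for both levels; a barrier means, for both members, the height above the reactant at its lowest located minimum.

For the trimethylsiloxy member the barrier at B3LYP-D3(BJ)/def2-SVP is 15.1 kcal/mol, for the cyclobutyl member it is 19.7 kcal/mol: the trimethylsiloxy member has the lower barrier, by 4.6 kcal/mol.

The barriers at ωB97M-V/def2-TZVP are 29.4 kcal/mol for the trimethylsiloxy member and 34.5 kcal/mol for the cyclobutyl member; between the two lies a gap of 5.1 kcal/mol, the trimethylsiloxy member being the lower.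

With the change of level the trimethylsiloxy member's barrier moves by +14.3 kcal/mol and the cyclobutyl member's by +14.8 kcal/mol; the cyclobutyl member's barrier less the trimethylsiloxy member's makes a gap of +4.6 kcal/mol before the change and of +5.1 kcal/mol after, a move of 0.5 kcal/mol.

With 438 pairs of 294 reactions of this class counted, a single barrier moves by a median of 13.9 kcal/mol, the gap of a pair by a median of 0.6 kcal/mol, signs left aside; eight of ten gaps stay within 1.2 kcal/mol; the order that is called at B3LYP-D3(BJ)/def2-SVP, in 266 pairs, stands at ωB97M-V/def2-TZVP in 229, is turned round in none and is too close to call in 37; the count takes in this pair too.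

If a further pair of this class is in question, the gap at ωB97M-V/def2-TZVP is usually found within 1.2 kcal/mol of the gap at B3LYP-D3(BJ)/def2-SVP; the barriers themselves move at least twice as far: 13.9 kcal/mol in the median against 0.6 kcal/mol; these numbers leave aside how near either level comes to the truth.

Worked on this pair: a move of 0.5 kcal/mol, within the allowance of 1.2 kcal/mol; and the order stands: the lower barrier is the trimethylsiloxy member's at B3LYP-D3(BJ)/def2-SVP and at ωB97M-V/def2-TZVP.

How often such an estimate holds was counted on some computed cases of the class; for further cases it may hold less often.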